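`C[Si](C)(C)O[C@H:5]1[CH2:6][CH:4]=[N:1]1`

C6-C5 has to break, and it is the one bond lost outright in the step drawn as `C[Si](C)(C)O[C@H:5]1[CH2:6][CH:4]=[N:1]1>>C[Si](C)(C)O/[CH:5]=[N:1]\[CH:4]=[CH2:6]`. C6-C4 rises to a double bond. N1-C5 rises to a double bond. C4-N1 drops to a single bond. That gives me four bonds to follow, one lost and three changing order.

I read the left side next. `C[Si](C)(C)O[C@H:5]1[CH2:6][CH:4]=[N:1]1` is a ring of four atoms, one nitrogen and three carbons. C5 carries the trimethylsilyloxy group and one hydrogen. C6 is the methylene that links C5 to C4. C4 carries one hydrogen and a double bond to N1. C6-C5 is the ring bond opposite C4-N1.

Now the right side. `[CH2:6]=[CH:4]/[N:1]=[CH:5]\O[Si](C)(C)C` is an open chain. The oxygen stays on C5, C5 is joined to N1, N1 to C4, and C4 to C6, the methylene end. The trimethylsilyl group stays on that oxygen. Nothing joins and nothing leaves: both sides hold the same atoms.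

The step drawn here, read from left to right, is a four-electron ring opening of a 1-azetine.

Before I follow the path, I fix my terms: the level is B3LYP-D3(BJ)/def2-SVP in the gas phase and the energies are given in electronic energy, unless something else is named; a barrier is counted from the minimum at the reactant end of the path. The bond orders are of Wiberg's kind, in the IAO basis.

The bond to watch is C6-C5, the one that is cut. Where does C6-C5 stand partway up the path? At 50% of the stretch of the path in which the bonds change the electronic energy at B3LYP-D3(BJ)/def2-SVP in the gas phase is 37.2 kcal/mol above the minimum at the reactant end of the path, with C6-C5 at 2.14 Å (bond order 0.57). When has C6-C5 gone through half of its change? C6-C5 reaches half of its change at 54% of the stretch of the path in which the bonds change. And where does the transition state lie? The transition state comes at 55% of that stretch, and judged by how far the bond changes have come, the transition state is central. How high is it? In the calculation the climb comes out as a 37.8 kcal/mol barrier in electronic energy above the minimum at the reactant end of the path at B3LYP-D3(BJ)/def2-SVP in the gas phase. Beside it stands a 42.3 kcal/mol barrier in electronic energy above the minimum at the reactant end of the path at ωB97M-V/def2-TZVP//B3LYP-D3(BJ)/def2-SVP in the gas phase. How many stages does the path have? The path runs in one stage.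

I turn once more to C6-C5, on the other side of the saddle point. At 99% of the stretch of the path in which the bonds change the electronic energy at B3LYP-D3(BJ)/def2-SVP in the gas phase is 16.6 kcal/mol above the minimum at the reactant end of the path, with C6-C5 at 2.51 Å (bond order 0.09). At 99% of that stretch the path is not yet at its end: the energy there lies 29.4 kcal/mol above the minimum at the product end of the path. Over the step the calculation gives a -12.8 kcal/mol reaction energy in electronic energy between the minima at the two ends of the path at B3LYP-D3(BJ)/def2-SVP in the gas phase.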